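Look at what sits on the reacting atoms in the drawing: `[BH3-:1][NH3+:4].C/[N:2]=[CH:8]/c1ccoc1>>[BH2:1][NH2:4].C[NH:2][CH2:8]c1ccoc1`. As drawn, from left to right, this step is a transfer of two hydrogens from an amine borane to an imine. What do you see on the left? In `[BH3-:1][NH3+:4]` you have one boron, B1, joined to one nitrogen, N4. B1 bears three hydrogens, H1 among them, and a formal minus charge. N4 bears three hydrogens, H4 among them, and a formal plus charge. And the partner? In `C/[N:2]=[CH:8]/c1ccoc1` a methyl group sits on N2, and N2 is doubly bonded to C8. C8 carries one hydrogen and a furan ring, a five-membered ring with one oxygen, joined through a ring carbon that has no bond to that oxygen.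

Which bonds change? You can count two that form and two that break. H4 leaves N4 and lands on N2: H4-N4 breaks and H4-N2 forms. H1 leaves B1 and lands on C8: B1-H1 breaks and H1-C8 forms. C8-N2 drops to a single bond. You will notice that both hydrogens come from neighbouring atoms of one molecule, B1 and N4, and arrive on neighbouring atoms of the other, C8 and N2.

What is new on the right? B1 and N4 are still joined, each now with two hydrogens and no formal charge. N2 now bears the former H4 beside its methyl group, and C8 bears the former H1 beside its own hydrogen and the furan ring. Does that ring take part? As drawn, the furan ring and the methyl group keep all their bonds.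

Geometries from B3LYP-D3(BJ)/def2-SVP; on them electronic energies in the gas phase, barriers from the separated molecules. From M06-2X/def2-TZVP to ωB97M-V/def2-TZVP this step's barrier goes from 12.6 kcal/mol to 14.0 kcal/mol: by +1.4 kcal/mol. Its class, 44 steps computed alike, has a median of +1.5 kcal/mol for that change, with eight of ten from +0.8 kcal/mol to +2.1 kcal/mol: this step lies inside that span. A next step of this class computed alike: its barrier at M06-2X/def2-TZVP plus the class's median, give or take 0.7 kcal/mol, is what to expect at ωB97M-V/def2-TZVP: it held in eight of ten or more of these steps. For this step the sum is 14.1 kcal/mol and the barrier at ωB97M-V/def2-TZVP 14.0 kcal/mol: 0.1 kcal/mol apart, within the allowance.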